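What could the forecaster see before any calculation, and what stayed hidden from it? It saw the structures, the bonds that change, the level, the medium and the question. It saw no energy, no distance and no charge from the calculation.

The step as drawn is `C[CH:6]([CH3:7])[S@@+:9](C)[CH-:5]c1cccc(F)c1>>C[CH:6]=[CH2:7].C[S:9][CH2:5]c1cccc(F)c1`. The step drawn here, read from left to right, is an alpha',beta elimination of a free sulfonium ylide over five centres, the ylide carbon taking the beta hydrogen, giving an alkene and a sulfide.

Take the drawing atom by atom. S9 carries the formal positive charge and three carbons: a methyl group, C5 and C6. C5 carries the formal negative charge and the fluorophenyl ring. C6 bears two methyl carbons, and one of them, C7, holds H7. In the drawn change, H7-C5 forms, H7-C7 breaks, C6-S9 breaks, and C7-C6 rises to a double bond. Two neutral molecules come out: an alkene and a sulfide in which S9 stays bound to its methyl group and to C5. Three things cannot be read off this drawing: how high the step climbs, how long the changing bonds are at the saddle point, and how far each bond has come there.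

The forecaster reasoned that the fluorophenyl ring would lower the basicity of C5. It reasoned that the proton transfer would therefore be less than trivially easy. The forecaster thought that the cyclic geometry would be somewhat constrained. Those two points were expected to keep the barrier from being very low. The forecaster concluded that a strongly exergonic step should avoid a late transition state. The forecaster reasoned that two bonds breaking and one forming in concert would make the transition state central. It thought that C6-S9 would be substantially stretched by then, and H7 would stand roughly midway in its transfer.

The height of the saddle point comes first, and a height needs a stated convention. Unless something else is named, an energy here is a free energy (low modes after Grimme, 1 M) at PBE0-D3(BJ)/def2-TZVP on geometries from B3LYP-D3(BJ)/def2-SVP in the gas phase and a barrier is counted from the minimum at the reactant end of the path. The barrier in free energy (low modes after Grimme, 1 M) above the minimum at the reactant end of the path in the gas phase, always with the saddle point and the minima on both sides as optimised at B3LYP-D3(BJ)/def2-SVP, comes to 9.8 kcal/mol at B3LYP-D3(BJ)/def2-SVP, 15.8 kcal/mol at M06-2X/6-31G(d), 12.2 kcal/mol at PBE0-D3(BJ)/def2-SVP, 20.2 kcal/mol at ωB97M-V/def2-TZVP and 15.8 kcal/mol at PBE0-D3(BJ)/def2-TZVP. The blind forecast of 24.0 kcal/mol for the barrier in free energy (low modes after Grimme, 1 M) above the minimum at the reactant end of the path at PBE0-D3(BJ)/def2-TZVP//B3LYP-D3(BJ)/def2-SVP in the gas phase was 8.2 kcal/mol too high.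

Where does the step end? The calculation arrives at a reaction energy of -20.5 kcal/mol in free energy (low modes after Grimme, 1 M) between the minima at the two ends of the path at PBE0-D3(BJ)/def2-TZVP//B3LYP-D3(BJ)/def2-SVP in the gas phase.

What does a continuum medium do to the climb? Going from the gas phase to the SMD (solvation model based on density) continuum model of acetonitrile at B3LYP-D3(BJ)/def2-SVP, in electronic energy, raises the barrier, counted from the reactant at its lowest located minimum, by 3.2 kcal/mol. Going from the gas phase to the SMD (solvation model based on density) continuum model of toluene at B3LYP-D3(BJ)/def2-SVP, in electronic energy, raises the barrier, counted from the reactant at its lowest located minimum, by 1.3 kcal/mol.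

Now the geometry, beginning with the bond that gives up the hydrogen. The optimised structures have H7-C7 measuring 1.10 Å at the reactant end of the path and H7-C7 measuring 1.24 Å at the transition state. The forecast of 1.38 Å for H7-C7 was 0.14 Å too long.

How far has sulfur moved from its carbon? The same two points of the path answer with C6-S9 measuring 1.91 Å at the reactant end of the path and C6-S9 measuring 2.48 Å at the transition state. The forecast of 2.35 Å for C6-S9 was 0.13 Å too short, which counts as a hit.

That leaves the hydrogen's new partner. H7-C7 at the transition state, 1.24 Å, is shorter than H7-C5, 1.64 Å, and the sulfide has H7-C5 measuring 1.10 Å at the product end of the path. How do H7 and S9 stand relative to each other across the carbon pair? The optimised saddle point has an angle H7-C7-C6-S9 of -6° at the transition state.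

Lengths alone leave open how much bonding remains at that point, so bond orders have to be asked for. Charges are IAO charges and bond orders are Wiberg bond orders in the IAO basis, at B3LYP-D3(BJ)/def2-SVP. The calculation assigns a bond order of 0.65 for H7-C7 at the transition state, a bond order of 0.34 for C6-S9 and a bond order of 0.28 for H7-C5. Beside these stands a bond order of 1.28 for C7-C6.

The drawing puts its formal charges on S9 and C5, and what the computed charges do there is a separate question. For sulfur the calculation has 0.72 e on S9 at the reactant end of the path and 0.38 e on S9 at the transition state. For the ylide carbon it has -0.58 e on C5 at the reactant end of the path and -0.42 e on C5 at the transition state.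

One question remains: how far along the way from reactant to product does the saddle point stand? H7-C5 has covered 29% of the way to its product bond order, and H7-C7 has covered 31% of the way to its product bond order. C6-S9 has covered 55% of the way to its product bond order. C6-S9 is further along than H7-C7 at the transition state, and at the transition state, H7-C7 and H7-C5 are about equally far along. The three forming and breaking bonds have made 38% of their change in bond order on average at the transition state. The blind forecast that the transition state would be central does not hold: the saddle point is early.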